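Two bonds have to be made in `CC[C:1]#[N+:3][N-:9]C.CCO[C:8]#[CH:6]>>CCO[c:8]1[c:1](CC)[n:3][n:9](C)[cH:6]1`: C1-C8 forms between the ethyl-bearing carbon of the one molecule and the ethoxy-bearing carbon of the other, and N9-C6 forms between the methyl-bearing nitrogen and the terminal carbon of the alkyne. No bond is drawn as breaking outright: C1-N3 and C8-C6, both drawn triple on the left, remain as bonds of the new ring. The two new bonds close that ring through C1, N3, N9, C6 and C8, and the ethyl, methyl and ethoxy groups stay on the atoms that carried them. The step drawn here, read from left to right, is a 1,3-dipolar cycloaddition of a nitrile imine to an alkyne.

The saddle point and the minima on both sides were optimised at B3LYP-D3(BJ)/def2-SVP, in the gas phase. Every other level in this discussion is a single-point energy on those structures, and no structure was reoptimised at any of them. Two questions stay open from the drawing alone. How high is the barrier at the level of the geometries? And how far does that number, and the reaction energy with it, differ from level to level?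

For the energies, unless the sentence names something else, read every energy as electronic energy at B3LYP-D3(BJ)/def2-SVP in the gas phase and every barrier as measured from the separated molecules. The calculation finds a barrier of 3.9 kcal/mol above the separated molecules, in electronic energy at B3LYP-D3(BJ)/def2-SVP in the gas phase for this step. Across the whole step it arrives at a reaction energy that comes to -114.2 kcal/mol between the separate, relaxed molecules of the two sides, in electronic energy at B3LYP-D3(BJ)/def2-SVP in the gas phase.

Now the other levels in turn, beginning with M06-2X/6-31G(d). What does it give for the climb from the separated molecules? Single points on the optimised structures yield a barrier of 5.3 kcal/mol above the separated molecules, in electronic energy at M06-2X/6-31G(d)//B3LYP-D3(BJ)/def2-SVP in the gas phase. With B3LYP-D3(BJ)/def2-SVP as the reference, M06-2X/6-31G(d)//B3LYP-D3(BJ)/def2-SVP gives a barrier, counted from the separated molecules, that is 1.4 kcal/mol higher, in electronic energy in the gas phase. On the reaction side the number is a reaction energy that comes to -119.5 kcal/mol between the separate, relaxed molecules of the two sides, in electronic energy at M06-2X/6-31G(d)//B3LYP-D3(BJ)/def2-SVP in the gas phase.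

M06-2X/def2-TZVP is next, on the same structures. Here the step has a barrier of 8.6 kcal/mol above the separated molecules, in electronic energy at M06-2X/def2-TZVP//B3LYP-D3(BJ)/def2-SVP in the gas phase. With B3LYP-D3(BJ)/def2-SVP as the reference, M06-2X/def2-TZVP//B3LYP-D3(BJ)/def2-SVP gives a barrier, counted from the separated molecules, that is 4.7 kcal/mol higher, in electronic energy in the gas phase. For the two ends of the arrow the calculation has a reaction energy that comes to -111.1 kcal/mol between the separate, relaxed molecules of the two sides, in electronic energy at M06-2X/def2-TZVP//B3LYP-D3(BJ)/def2-SVP in the gas phase.

The final single point assigns the step a barrier of 9.3 kcal/mol above the separated molecules, in electronic energy at ωB97X-D/def2-TZVP//B3LYP-D3(BJ)/def2-SVP in the gas phase. With B3LYP-D3(BJ)/def2-SVP as the reference, ωB97X-D/def2-TZVP//B3LYP-D3(BJ)/def2-SVP gives a barrier, counted from the separated molecules, that is 5.4 kcal/mol higher, in electronic energy in the gas phase. For the whole reaction it has a reaction energy that comes to -114.3 kcal/mol between the separate, relaxed molecules of the two sides, in electronic energy at ωB97X-D/def2-TZVP//B3LYP-D3(BJ)/def2-SVP in the gas phase.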